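Notes to self on this one. What the forecaster could see: the two drawn structures, the bonds that change, the level, the medium and what was asked. What it could not see: any number of the calculation.

The step as drawn: `CC[C:9](/[CH:2]=[C:8](/C)[O:1][C:5](C)=O)=[N:3]\C>>CC/[C:9](=[CH:2]/[C:8](C)=[O:1])[N:3](C)[C:5](C)=O`.

Reading the left side: the acetyl group sits on O1, O1 sits on C8, and C8 carries a methyl group and is double-bonded to C2. C2 is joined to C9, which carries the ethyl group and is double-bonded to N3, and N3 carries a methyl group. Reading the right side: the acetyl carbon C5 now sits on N3, O1 is a ketone oxygen on C8, and the carbon-carbon double bond lies between C9 and C2. So N3-C5 forms and O1-C5 breaks. C9-C2 and C8-O1 each rise to a double bond, while N3-C9 and C2-C8 each drop to a single bond.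

The step drawn here, read from left to right, is a 1,5-shift of an acyl group from oxygen to nitrogen.

Now the forecaster's line of thought, kept short. The forecaster pictured nitrogen attack and carbon-oxygen cleavage as one concerted motion through a cyclic arrangement. The imine nitrogen was thought to be a competent nucleophile. The forecaster reasoned that O1 would be a good leaving group once the electrons shifted through the backbone. The forecaster argued that both features should make the rearrangement cheaper than a simple acyl exchange on an unconjugated alcohol. It expected a cost for forcing C5 into a trigonal-bipyramidal arrangement between O1 and N3, a mistaken picture, since an acyl carbon under attack becomes roughly tetrahedral. The forecaster assumed a pull toward the product from the new amide-type bond and the conjugated ketone. The forecaster argued that the cyclic geometry would keep the two changing distances fairly close to each other. The forecaster concluded that this balance gave one figure for the barrier and one each for N3-C5 and O1-C5; it expected a transition state that is essentially central.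

Now the calculation. Energies are given in electronic energy with zero-point energy at B3LYP-D3(BJ)/def2-SVP in the gas phase, unless something else is named, and a barrier is counted from the minimum at the reactant end of the path.

How high is the climb? Recomputing the energy on the same structures gives a barrier in electronic energy with zero-point energy above the minimum at the reactant end of the path at B3LYP-D3(BJ)/def2-TZVP//B3LYP-D3(BJ)/def2-SVP in the gas phase that comes to 6.5 kcal/mol. Next stands a barrier in electronic energy with zero-point energy above the minimum at the reactant end of the path at M06-2X/6-311+G(d,p)//B3LYP-D3(BJ)/def2-SVP in the gas phase that comes to 7.2 kcal/mol. Then comes a barrier in electronic energy with zero-point energy above the minimum at the reactant end of the path at PBE0-D3(BJ)/def2-SVP//B3LYP-D3(BJ)/def2-SVP in the gas phase that comes to 4.1 kcal/mol. The reference figure is a barrier in electronic energy with zero-point energy above the minimum at the reactant end of the path at B3LYP-D3(BJ)/def2-SVP in the gas phase that comes to 5.7 kcal/mol. The blind forecast of 24.0 kcal/mol for the barrier in electronic energy with zero-point energy above the minimum at the reactant end of the path at B3LYP-D3(BJ)/def2-SVP in the gas phase came out 18.3 kcal/mol too high.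

The step as a whole comes with a -11.0 kcal/mol reaction energy in electronic energy with zero-point energy between the minima at the two ends of the path at B3LYP-D3(BJ)/def2-SVP in the gas phase.

On to the geometry, beginning with the breaking bond. The optimised structures show an O1-C5 distance of 1.38 Å at the reactant end of the path and an O1-C5 distance of 1.53 Å at the transition state. The forecast of 1.85 Å for O1-C5 came out 0.32 Å too long.

Now the forming bond, which has an N3-C5 distance of 1.38 Å at the product end of the path and an N3-C5 distance of 1.86 Å at the transition state. The forecast of 1.95 Å for N3-C5 came out 0.09 Å too long, which counts as a hit.

Bond orders and charges add detail to those lengths. Bond orders are Wiberg bond orders in the IAO basis and charges are IAO charges. The two bonds at the acetyl carbon carry an N3-C5 bond order of 0.45 at the transition state and an O1-C5 bond order of 0.71. Along the backbone, the two bonds gaining order stand at a C9-C2 bond order of 1.20 and a C8-O1 bond order of 1.21. The other two backbone bonds stand at an N3-C9 bond order of 1.62 and a C2-C8 bond order of 1.54.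

For the charges, compare each atom at the two points. The nitrogen appears as N3 with a charge of -0.30 e at the reactant end of the path and N3 with a charge of -0.20 e at the transition state. The oxygen appears as O1 with a charge of -0.33 e at the reactant end of the path and O1 with a charge of -0.36 e at the transition state. The acetyl carbon appears as C5 with a charge of 0.54 e at the reactant end of the path and C5 with a charge of 0.51 e at the transition state.

How far along are the bonds at the saddle point? N3-C5 has made 37% of its change in bond order. O1-C5 has made 28% of its change in bond order. For the pair, the two forming and breaking bonds have made 33% of their change in bond order on average. The blind forecast that the transition state would be central does not hold: the transition state is early.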